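How high is the barrier when this methyl triazine adds across this unsaturated aldehyde, and how far does that number shift from one calculation to the next?

Start with the groups on the reacting atoms, as drawn in `C[c:6]1[n:11][cH:1][cH:9][n:4][n:3]1.CC/[CH:5]=[CH:2]/C=O>>CC[C@H:5]1[C@:6]2(C)[N:11]=[CH:1][C@@H:9]([N:4]=[N:3]2)[C@@H:2]1C=O`. In the six-membered ring, C6 carries the methyl group and stands between two nitrogens, N3 and N11. C9 carries a hydrogen and stands between N4 and C1, and C1 carries a hydrogen as well. C6 and C9 hold opposite positions in the ring, with N3 and N4 along one side and N11 and C1 along the other. In the aldehyde, the carbon-carbon double bond runs from C5 to C2. C5 carries the ethyl group and a hydrogen, and C2 carries the formyl group and a hydrogen.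

Now pair up the ends. The product joins C5 to C6 and C2 to C9, so the carbon with the ethyl group meets the carbon with the methyl group, and the carbon with the formyl group meets the ring carbon beside N4. Two bonds form, C6-C5 and C9-C2. No bond breaks outright, and the other changes are changes of bond order.

What results is a bicyclic skeleton. C6 and C9 are its bridgeheads, and three bridges of two atoms each link them: N3 and N4, N11 and C1, C5 and C2. Each ring of the product, traced along two of these bridges, has six atoms. C6 now has four single bonds, to the methyl carbon, N3, N11 and C5. The ethyl group stays on C5, the formyl group stays on C2, and the methyl group stays on C6.

How high, then, is the step that builds this skeleton?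

Each number in a solvent rests on single points at the gas-phase geometries, in electronic energy at B3LYP-D3(BJ)/def2-SVP, and is set against the gas phase; the barrier is counted from the complex of the two partners; up to 0.5 kcal/mol counts as about the same. The calculation finds a barrier of 27.1 kcal/mol in the gas phase. The conductor-like model lowers the barrier by 0.3 kcal/mol in acetonitrile and lowers it by 0.2 kcal/mol in toluene: both count as about the same as in the gas phase. SMD raises the barrier by 0.2 kcal/mol in acetonitrile and raises it by 1.0 kcal/mol in toluene: the first counts as about the same as in the gas phase. Between the conductor-like model and SMD the barrier differs most for toluene: by 1.2 kcal/mol, SMD's being the higher. Charges are IAO charges. The labelled atoms, as drawn, are the six ring atoms C6, N11, C1, C9, N4 and N3 of the triazine and the two alkene carbons C5 and C2; at them C6-C5 and C9-C2 form, C5-C2, C6-N3, N4-C9, C6-N11 and C1-C9 drop to single bonds, and N3-N4 and N11-C1 rise to double bonds. The labelled atoms bear about as much charge, whatever its sign, at the transition state as at the reactant end of the path. Of every 100 steps computed alike whose labelled atoms bear about as much charge, signs aside, at the transition state, acetonitrile in the conductor-like model lowers the barrier in 54, leaves it about the same in 33 and raises it in 13: this step is one of the 33 with about the same barrier; in SMD acetonitrile leaves this step's barrier about the same.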